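`Fc1c(F)c(F)c([C:1]([CH:4]=[C:5]=[O:2])=[O:3])c(F)c1F.C[C:6]#[CH:10]`

Let us take this slowly at the board and begin with what the drawing gives us. On one side stands a benzene ring carrying five fluorine atoms, attached to C1. C1 also carries the carbonyl oxygen O3 and is joined to C4, a carbon with one hydrogen. C4 is doubly bonded to C5, and C5 is doubly bonded to O2, so the chain ends in a ketene unit. On the other side stands propyne: C6 carries the methyl group, and C10, the terminal carbon, carries one hydrogen. Written out, the step is `Fc1c(F)c(F)c([C:1]([CH:4]=[C:5]=[O:2])=[O:3])c(F)c1F.C[C:6]#[CH:10]>>C[c:6]1[o:3][c:1](-c2c(F)c(F)c(F)c(F)c2F)[cH:4][c:5](=[O:2])[cH:10]1`.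

As drawn, from left to right, this step is a [4+2] cycloaddition of an alpha-oxoketene with an alkyne to a 4H-pyran-4-one.

Two bonds form, O3-C6 and C5-C10. In the product, O3, C1, C4, C5, C10 and C6 make up a six-membered ring. Reading the drawn product, C1-C4 rises to a double bond. O3-C1 drops to a single bond, C4-C5 drops to a single bond as well, and C6-C10 drops from a triple to a double bond.

How high does the saddle point stand above the two separated molecules? And how far does that number depend on the level we ask? The saddle point and the minima on both sides are optimised once, at B3LYP-D3(BJ)/def2-SVP in the gas phase, and each other level is a single point on those structures. What follows is electronic energy at B3LYP-D3(BJ)/def2-SVP in the gas phase wherever nothing else is named, with each barrier counted from the separated molecules. The climb from the two starting molecules comes out as a barrier of 10.9 kcal/mol in electronic energy above the separated molecules at B3LYP-D3(BJ)/def2-SVP in the gas phase.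

What do the other levels say of this one saddle point? The first single point gives a barrier of 16.4 kcal/mol in electronic energy above the separated molecules at B3LYP/def2-SVP//B3LYP-D3(BJ)/def2-SVP in the gas phase. The second brings a barrier of 15.5 kcal/mol in electronic energy above the separated molecules at M06-2X/6-31G(d)//B3LYP-D3(BJ)/def2-SVP in the gas phase. The third gives a barrier of 17.3 kcal/mol in electronic energy above the separated molecules at ωB97X-D/6-311+G(d,p)//B3LYP-D3(BJ)/def2-SVP in the gas phase.

Now we turn to the other end of the path, the product set against the two starting molecules. The calculation finds a reaction energy in electronic energy between the separate, relaxed molecules of the two sides at B3LYP-D3(BJ)/def2-SVP in the gas phase that comes to -64.1 kcal/mol. Next on the board we write a reaction energy in electronic energy between the separate, relaxed molecules of the two sides at B3LYP/def2-SVP//B3LYP-D3(BJ)/def2-SVP in the gas phase that comes to -58.3 kcal/mol. Beneath it goes a reaction energy in electronic energy between the separate, relaxed molecules of the two sides at M06-2X/6-31G(d)//B3LYP-D3(BJ)/def2-SVP in the gas phase that comes to -65.1 kcal/mol. The last line carries a reaction energy in electronic energy between the separate, relaxed molecules of the two sides at ωB97X-D/6-311+G(d,p)//B3LYP-D3(BJ)/def2-SVP in the gas phase that comes to -59.1 kcal/mol.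

Back to the barriers, which we now set against the geometry's own level, taking them in the same order. We begin with the dispersion term. At B3LYP-D3(BJ)/def2-SVP, in electronic energy, the D3(BJ) dispersion term lowers the barrier, counted from the separated molecules, by 5.5 kcal/mol. Then we take the second single point. In electronic energy in the gas phase, the change from B3LYP-D3(BJ)/def2-SVP to M06-2X/6-31G(d)//B3LYP-D3(BJ)/def2-SVP raises the barrier, counted from the separated molecules, by 4.6 kcal/mol. The third single point remains. In electronic energy in the gas phase, the change from B3LYP-D3(BJ)/def2-SVP to ωB97X-D/6-311+G(d,p)//B3LYP-D3(BJ)/def2-SVP raises the barrier, counted from the separated molecules, by 6.4 kcal/mol.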